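Right, let us put the common ground on the board before anything else. Both paths start from one and the same molecule, `Fc1cc(F)cc(/[CH:6]=[CH:2]\[O:3][CH2:8][CH:1]=[CH2:7])c1`, and both end in one and the same product. We walk along the chain. C6 carries the aromatic ring with its two fluorines and is double-bonded to C2. C2 is joined to O3, O3 to the methylene carbon C8, C8 to C1, and C1 is double-bonded to the terminal carbon C7. The ends of this six-atom chain are C6 and C7, and the whole change reads `Fc1cc(F)cc(/[CH:6]=[CH:2]\[O:3][CH2:8][CH:1]=[CH2:7])c1>>Fc1cc(F)cc([C@@H:6]([CH2:7][CH:1]=[CH2:8])[CH:2]=[O:3])c1`.

Now we mark up the bonds. C6-C7 forms and O3-C8 breaks. Around them the drawn structures shift as well: C2-O3 rises to a double bond, C8-C1 rises to a double bond, C6-C2 drops to a single bond and C1-C7 drops to a single bond. These changes are shared by both paths, and at each transition state the reacting atoms form a ring of six atoms. The fork lies in the shape of that ring: one path goes by the name boat, the other by the name chair.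

That leaves us with open questions. How far have the forming and the breaking bond come at each saddle point? How high is each barrier? And what, in the structures, goes along with those barriers? To talk about progress we need one convention: by bond order is meant the Wiberg bond order in the IAO basis, at B3LYP-D3(BJ)/def2-SVP.

We take the boat path. Its saddle point has lengths of 2.55 Å for C6-C7 and 2.11 Å for O3-C8 at the boat transition state. On average the two forming and breaking bonds stand at 46% of their change in bond order. Which of the two has come further? O3-C8 is further along than C6-C7 at the boat transition state.

Now we redraw the ring as a chair. This saddle point has lengths of 2.47 Å for C6-C7 and 2.01 Å for O3-C8 at the chair transition state. On average the two forming and breaking bonds stand at 43% of their change in bond order. We put the same question to this structure. O3-C8 is further along than C6-C7 at the chair transition state.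

With both saddle points on the board, we ask how high each one stands. The level is ωB97M-V/def2-TZVP//B3LYP-D3(BJ)/def2-SVP in the gas phase and the energies are given in electronic energy, unless something else is named; a barrier is counted from the reactant at its lowest located minimum. Counting from that shared reactant, from the boat path to the chair path the barrier in electronic energy above the reactant at its lowest located minimum at ωB97M-V/def2-TZVP//B3LYP-D3(BJ)/def2-SVP in the gas phase goes down by 4.1 kcal/mol, from 35.6 kcal/mol to 31.5 kcal/mol. The chair path is favoured over the boat path, of the paths computed. We can also read the same two saddle points at the geometry stage of the calculation, where the barrier in electronic energy above the reactant at its lowest located minimum at B3LYP-D3(BJ)/def2-SVP in the gas phase on the boat path, 28.7 kcal/mol, is higher than that on the chair path, 25.5 kcal/mol.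

Next we go through what sets the two structures apart, one question at a time. We begin with the breaking bond. O3-C8 at the boat transition state, 2.11 Å, is longer than that bond at the chair transition state, 2.01 Å. What about overall progress? The mean share of their change in bond order that the two forming and breaking bonds have made at the boat transition state, 46%, and that at the chair transition state, 43%, are about the same. How evenly do the two bonds move? The synchronicity at the chair transition state, 0.61, is larger than that at the boat transition state, 0.54. Where do the saddle points lie along their paths? The transition state is central in both paths. And what about the two ends of the reaction? The reaction energy in electronic energy between the separate, relaxed molecules of the two sides at ωB97M-V/def2-TZVP//B3LYP-D3(BJ)/def2-SVP in the gas phase on the boat path, -15.6 kcal/mol, and that on the chair path, -15.1 kcal/mol, are about the same.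

One question remains on the board. Does the barrier go along with the C6-C7 distance at the transition state here?

In this pair the lower barrier in electronic energy above the reactant at its lowest located minimum at ωB97M-V/def2-TZVP//B3LYP-D3(BJ)/def2-SVP in the gas phase goes with the shorter C6-C7 distance at the transition state.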